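`CC(C)[C:1]#[CH:3].C[B:5](Cl)[Cl:7]`

C3-B5 and C1-Cl7 have to be made and B5-Cl7 has to be broken to get across `CC(C)[C:1]#[CH:3].C[B:5](Cl)[Cl:7]>>CC(C)/[C:1](=[CH:3]/[B:5](C)Cl)[Cl:7]`. The step drawn here, read from left to right, is a haloboration of an alkyne, boron and the halogen adding to one side over four centres. The alkyne is terminal: C3 carries one hydrogen, C1 carries an isopropyl group, and the two carbons are joined by a triple bond. The boron partner is methylboron dichloride, in which B5 is bonded to three atoms: the carbon of a methyl group, Cl7 and a second chlorine. In the product, C3-C1 is drawn as a double bond. C1 now bears the isopropyl group and Cl7, while C3 bears its hydrogen and B5. B5 now bears the methyl group, the second chlorine and C3. Cl7 and B5 stand on the same side of the new double bond. Geometries from B3LYP-D3(BJ)/def2-SVP; on them electronic energies in the gas phase, barriers from the separated molecules. 8.7 kcal/mol at B3LYP-D3(BJ)/def2-SVP, 11.9 kcal/mol at B3LYP-D3(BJ)/def2-TZVP: this step's barrier moves by +3.2 kcal/mol between the two. In its class 87 steps are computed alike, median move +4.1 kcal/mol; eight of ten moves range from +2.8 kcal/mol to +5.2 kcal/mol: this step lies inside that span. Take the barrier at B3LYP-D3(BJ)/def2-SVP of a next step computed alike and add the median of its class; the barrier at B3LYP-D3(BJ)/def2-TZVP should lie within 1.3 kcal/mol of that: no fewer than eight of ten counted steps lay within the allowance. By themselves this step's two barriers differ by 3.2 kcal/mol; the median puts the sum at 12.8 kcal/mol, a distance of 0.9 kcal/mol: within the allowance. This step is one of the 87 steps counted.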